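Student: Which bonds change in `C[C:7]#[N+:4][O-:9].O=[N+]([O-])c1ccc([N:8]=[C:1]=O)cc1>>C[c:7]1[n:4][o:9][c:1](=O)[n:8]1-c1ccc([N+](=O)[O-])cc1`, and how high is the barrier?

Tutor: Start with the bonds. C7-N8 and O9-C1 have to form, and the drawing shows no bond breaking outright. On the left, C7-N4 is a triple bond, N8-C1 is a double bond, and N4 stands between C7 and O9. C7 carries the methyl group, N8 carries the nitrophenyl ring, and C1 bears a doubly bonded oxygen. The product is a five-membered ring of C7, N4, O9, C1 and N8. As drawn, from left to right, this step is a 1,3-dipolar cycloaddition of a nitrile oxide to an isocyanate. Partner A is `C[C:7]#[N+:4][O-:9]`, which bears N4, C7 and O9, and partner B is `O=[C:1]=[N:8]c1ccc([N+](=O)[O-])cc1`, which bears C1 and N8.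

Several things are open. Does an intermediate lie between the two sides? How far has each new bond come at the saddle point? Which partner gives electrons, and what does it cost to bend the two into shape?

Take the intermediate. The path runs in one stage. The optimised saddle point has lengths of 2.26 Å for C7-N8 and 1.91 Å for O9-C1 at the transition state, with a single imaginary frequency of 440i cm-1. The finished ring has C7-N8 at 1.39 Å at the product end of the path and O9-C1 at 1.36 Å.

Now, how far has each bond come? By bond order is meant the Wiberg bond order in the IAO basis, by charge the IAO charge, at B3LYP-D3(BJ)/def2-SVP. The saddle point carries C7-N8 with a bond order of 0.21 at the transition state and O9-C1 with a bond order of 0.35. C7-N8 has made 19% of its change in bond order, and O9-C1 has made 34% of its change in bond order. The bonds already present in the partners stand there with C7-N4 with a bond order of 2.23, N8-C1 with a bond order of 1.60 and N4-O9 with a bond order of 1.28. Where does that place the saddle point between the two sides? The two forming bonds have made 26% of their change in bond order on average, and this is an early transition state.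

Next, which partner gives electrons? In the calculation, partner A has given up 0.17 e of charge at the transition state, and partner B has taken up 0.17 e of charge at the transition state. Which pairing of orbitals has the narrower gap? The gap from the HOMO of partner B to the LUMO of partner A at B3LYP-D3(BJ)/def2-SVP, 8.2 eV, is larger than the gap from the HOMO of partner A to the LUMO of partner B at B3LYP-D3(BJ)/def2-SVP, 4.1 eV.

We can turn to energy. The setting, unless another is named: electronic energy, PBE0-D3(BJ)/def2-SVP//B3LYP-D3(BJ)/def2-SVP, the gas phase, with a barrier measured from the separated molecules. The climb comes out as a barrier that comes to 17.5 kcal/mol above the separated molecules, in electronic energy at PBE0-D3(BJ)/def2-SVP//B3LYP-D3(BJ)/def2-SVP in the gas phase. And what does the bending cost? Splitting the saddle point into its two partners, the 22.3 kcal/mol of electronic energy to distort partner A, the 20.3 kcal/mol of electronic energy to distort partner B and the electronic interaction energy of -25.2 kcal/mol between them add up to the barrier of 17.4 kcal/mol in electronic energy above the separated molecules at B3LYP-D3(BJ)/def2-SVP in the gas phase.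

Where does the step end? The computed step closes with a -54.4 kcal/mol reaction energy between the separate, relaxed molecules of the two sides, in electronic energy at PBE0-D3(BJ)/def2-SVP//B3LYP-D3(BJ)/def2-SVP in the gas phase.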